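Chloro member: `C[C@@H:5]1[CH:9]=[C:7](Cl)[CH2:8][C:6]1=[O:1]>>C/[CH:5]=[CH:9]\[C:7](Cl)=[CH2:8].[C-:6]#[O+:1]`

Trifluoromethyl member: `C[C@@H:5]1[CH:9]=[C:7](C(F)(F)F)[CH2:8][C:6]1=[O:1]>>C/[CH:5]=[CH:9]\[C:7](C(F)(F)F)=[CH2:8].[C-:6]#[O+:1]`

Taken from left to right as drawn, each of the two reactions is a cheletropic loss of carbon monoxide from a cyclic ketone to a diene.

In the chloro member and the trifluoromethyl member alike, the left-hand side is one molecule, a five-membered ring with a ketone carbonyl and one ring double bond, and the right-hand side is two molecules, an open-chain diene and carbon monoxide. Now the labels. On the left, C6 is the carbonyl carbon, carrying O1, and its ring neighbours are C5, which bears the methyl group, and the methylene carbon C8. The ring double bond is C9-C7, with C9 bonded to C5 and C7 bonded to C8. Gone on the right: C5-C6 and C8-C6 break, so C6 and O1 stand apart as carbon monoxide. New on the right: C5-C9 rises to a double bond and C7-C8 rises to a double bond, while C9-C7 drops to a single bond. C6-O1 is drawn double on the left and triple on the right. The one group that changes is on C7: a chlorine atom in the chloro member, a trifluoromethyl group in the trifluoromethyl member. So it sits on an atom whose bonds change, on each side. On the left, that atom is a ring alkene carbon, next to C8 and one atom away from C6. On the right, it is an inner diene carbon, next to the methylene end C8.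

Neither the kind of energy nor the level changes: each number is an electronic reaction energy at B3LYP-D3(BJ)/def2-SVP; the four numbers rest on the structures optimised in the gas phase; lower means further towards the negative; at 1.0 kcal/mol or less apart, two reaction energies are too close to call; either member's reaction energy is a difference between the separate, relaxed molecules of the two sides: right-hand side less left-hand side.

The chloro member has a reaction energy of 30.3 kcal/mol in the gas phase, the trifluoromethyl member one of 31.3 kcal/mol, 1.0 kcal/mol from each other: no lower member is named.

In a conductor-like polarizable continuum model of toluene, 31.3 kcal/mol is computed as the reaction energy of the chloro member, 32.5 kcal/mol as that of the trifluoromethyl member: a difference of 1.2 kcal/mol, and the chloro member lies lower.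

On paper, the trifluoromethyl member's reaction forwards and the chloro member's backwards add up to an exchange, whose energy is the trifluoromethyl member's reaction energy less the chloro member's.

The shifts from the gas phase to the conductor-like model of toluene are +1.0 kcal/mol (the chloro member) and +1.2 kcal/mol (the trifluoromethyl member); with its sign, the difference is +1.0 kcal/mol before and +1.2 kcal/mol after the change, 0.2 kcal/mol apart.

From 264 reactions of this class 320 pairs were formed and counted: 0.2 kcal/mol is the median size of a difference's change, 1.3 kcal/mol that of a reaction energy's shift; in eight pairs out of ten the change is 0.4 kcal/mol or less; of 192 pairs with a lower member in the gas phase, that member is still the lower in the conductor-like model of toluene in 178, the other one in none, and the call is too close in 14; the pairs counted for the class include this pair.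

For one more pair from the class, the difference in the conductor-like model of toluene can be put equal to the one in the gas phase, a rule that is off by 0.4 kcal/mol or less eight times out of ten; the ranking is kept in 178 of 192 ranked pairs; for a single reaction energy the median shift is 1.3 kcal/mol: at least twice a difference's 0.2 kcal/mol; the counts compare one setting with the other and give no verdict on the continuum model.

Carried over unchanged, this pair's difference would be off by 0.2 kcal/mol, within the 0.4 kcal/mol allowed; the call is too close in the gas phase; in the conductor-like model of toluene the lower reaction energy belongs to the chloro member.

How often such an estimate holds was counted on some computed cases of the class; for further cases it may hold less often.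

On the same geometries the more reliable ωB97M-V/def2-TZVP gives gas-phase reaction energies of +27.2 kcal/mol for the chloro member and +26.4 kcal/mol for the trifluoromethyl member. In toluene, by the same solvent shifts as above, they become +28.2 kcal/mol for the chloro member and +27.6 kcal/mol for the trifluoromethyl member, so there the two reaction energies are too close to rank.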